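`C[C:7]#[N+:2][O-:6].COC(=O)[C:5](Cl)=[CH2:1]`

Notes to self on the nitrile oxide plus chloroacrylate cycloaddition. The ring in which the bonds change has five atoms: C7, N2 and O6 from `C[C:7]#[N+:2][O-:6]`, and C5 and C1 from `COC(=O)[C:5](Cl)=[CH2:1]`. C7 carries a methyl group and is drawn with a triple bond to N2, which bears the formal positive charge; O6 bears the formal negative charge. On the alkene, C5 holds both the chlorine and the methyl ester group, while C1 is the plain methylene end. The product is `COC(=O)[C@:5]1(Cl)[C:7](C)=[N:2][O:6][CH2:1]1`, a five-membered ring with one nitrogen and one oxygen next to each other.

Reading the drawn structures: C7-C5 forms and O6-C1 forms. C7-N2 drops to a double bond, and C5-C1 drops to a single bond. So the substituted alkene carbon ends up next to the methyl-bearing carbon, and the methylene end ends up on oxygen. The whole reaction for reference: `C[C:7]#[N+:2][O-:6].COC(=O)[C:5](Cl)=[CH2:1]>>COC(=O)[C@:5]1(Cl)[C:7](C)=[N:2][O:6][CH2:1]1`.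

Questions I want answered while walking along the path. Do the two new bonds change together or one after the other? Where on the path does the transition state lie? How high is the barrier, and what does a second level of theory make of it?

Conventions, stated once so I do not trip over them when I come back to this. For the energies: unless something else is named, an energy here is an electronic energy at B3LYP-D3(BJ)/def2-SVP in the gas phase, and a barrier is counted from the complex of the two partners. For the bonding measures: by bond order is meant the Wiberg bond order in the IAO basis, by charge the IAO charge.

Now the walk from the reactant end. The thing to look at on the way up is the pair of gaps that have to close, carbon to carbon on one side of the ring and oxygen to carbon on the other. In the calculation, at 23% of the stretch of the path in which the bonds change the electronic energy at B3LYP-D3(BJ)/def2-SVP in the gas phase is 12.9 kcal/mol above the complex of the two partners, with C7-C5 at 2.41 Å (bond order 0.13), O6-C1 at 2.24 Å (0.18).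

Next, the top of the path. For its location, the transition state lies at 39% of the stretch of the path in which the bonds change. The computed path has a barrier of 15.4 kcal/mol in electronic energy above the complex of the two partners at B3LYP-D3(BJ)/def2-SVP in the gas phase. A single point on the same geometry gives a barrier of 17.0 kcal/mol in electronic energy above the complex of the two partners at ωB97M-V/def2-TZVP//B3LYP-D3(BJ)/def2-SVP in the gas phase.

Then the far end. What to check there is how the two contacts stand once the five-membered ring is essentially the product ring, and where the energy sits relative to the starting complex. Close to the product end, at 98% of the stretch of the path in which the bonds change the electronic energy at B3LYP-D3(BJ)/def2-SVP in the gas phase is 26.5 kcal/mol below the complex of the two partners, with C7-C5 at 1.60 Å (bond order 0.92), O6-C1 at 1.55 Å (0.88).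

That leaves the question about the sequence of the two new bonds. Where does each of them pass the midpoint of its change? Along the computed path, O6-C1 reaches half of its change at 51% of the stretch of the path in which the bonds change, and C7-C5 reaches half of its change at 55% of that stretch. As for the overall form of the profile, the path runs in one stage. On the sequence itself, along the path O6-C1 and C7-C5 change together.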